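In `C[C:6](=[O:9])[N:4](O)[C:5](C)(C)C` the nitrogen N4 carries three groups: a hydroxyl group, the tert-butyl carbon C5 with its three methyl groups, and the acyl carbon C6. C6 bears a methyl group and is doubly bonded to O9. The atoms C5, N4, C6 and O9 thus stand in a row, with C5 and O9 at its two ends.

What has to change to reach `C/[C:6](=[N:4]\O)[O:9][C:5](C)(C)C`? The tert-butyl group leaves nitrogen and arrives on oxygen. C5-N4 breaks and C5-O9 forms. In the drawn structures C6-O9 drops to a single bond and C6-N4 rises to a double bond, while the hydroxyl group stays on N4 and the methyl group stays on C6.

What shape does the saddle point take? The migrating carbon is held between the atom it leaves and the atom it joins, so the reacting atoms C5, N4, C6 and O9 close a ring of four atoms at the transition state.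

How high is the barrier of this step, and how does the number differ among the levels applied to it? A convention comes in front of any energy: the level is B3LYP-D3(BJ)/def2-SVP in the gas phase and the energies are given in electronic energy, unless something else is named; a barrier is counted from the minimum at the reactant end of the path. The saddle point and the minima on both sides were optimised there, and every other level is a single point on those structures.

At the geometry's own level the calculation finds a 62.3 kcal/mol barrier in electronic energy above the minimum at the reactant end of the path at B3LYP-D3(BJ)/def2-SVP in the gas phase. With the dispersion term left out, the single points yield a 61.7 kcal/mol barrier in electronic energy above the minimum at the reactant end of the path at B3LYP/def2-SVP//B3LYP-D3(BJ)/def2-SVP in the gas phase. The third level returns a 65.6 kcal/mol barrier in electronic energy above the minimum at the reactant end of the path at ωB97M-V/def2-TZVP//B3LYP-D3(BJ)/def2-SVP in the gas phase.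

Where does the product end of the path lie? For the geometry's own level the answer is a reaction energy of 10.9 kcal/mol in electronic energy between the minima at the two ends of the path at B3LYP-D3(BJ)/def2-SVP in the gas phase. The second level has a reaction energy of 9.5 kcal/mol in electronic energy between the minima at the two ends of the path at B3LYP/def2-SVP//B3LYP-D3(BJ)/def2-SVP in the gas phase, and the third has a reaction energy of 9.0 kcal/mol in electronic energy between the minima at the two ends of the path at ωB97M-V/def2-TZVP//B3LYP-D3(BJ)/def2-SVP in the gas phase.

What remains is the set of shifts against the geometry's own level, in the same order. As for dispersion, at B3LYP-D3(BJ)/def2-SVP, in electronic energy, the D3(BJ) dispersion term moves the barrier, counted from the minimum at the reactant end of the path, by 0.6 kcal/mol, which counts as about the same. As for the third level, in electronic energy in the gas phase, the change from B3LYP-D3(BJ)/def2-SVP to ωB97M-V/def2-TZVP//B3LYP-D3(BJ)/def2-SVP raises the barrier, counted from the minimum at the reactant end of the path, by 3.2 kcal/mol.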